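`O=[C:7]1[O:1][C@@H:5]2[CH:10]=[CH:6][C@@:11]1(C(F)(F)F)[C:4](c1cccs1)=[CH:3]2>>O=[C:7]=[O:1].FC(F)(F)[c:11]1[cH:6][cH:10][cH:5][cH:3][c:4]1-c1cccs1`

`O=[C:7]1[O:1][C@@H:5]2[CH:10]=[CH:6][C@@:11]1(C(F)(F)F)[C:4](C(F)(F)F)=[CH:3]2>>O=[C:7]=[O:1].FC(F)(F)[c:11]1[cH:6][cH:10][cH:5][cH:3][c:4]1C(F)(F)F`

The two reactions drawn here belong to one class: read from left to right, each is a retro-Diels-Alder loss of carbon dioxide from the bicyclic adduct of a 2-pyrone and an alkyne.

The two structures differ at one atom: C4 bears a 2-thienyl group in the 2-thienyl member and a trifluoromethyl group in the trifluoromethyl member. Everything else in the drawing is shared. Each starting material is a bicycle with two bridgehead carbons, C5 and C11, tied by three two-atom bridges: the ester link O1-C7, the alkene C4-C3 and the alkene C6-C10. C7 is a carbonyl carbon, joined to C11 on one side and to the ring oxygen O1 on the other, and O1 is joined to C5. C5 carries a hydrogen, and C11 carries a trifluoromethyl group in both members.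

Two bonds break in the step as drawn, C11-C7 and C5-O1. O1-C7 rises to a double bond, and C7, O1 and the carbonyl oxygen leave as carbon dioxide. The six remaining carbons, C11, C6, C10, C5, C3 and C4, stay in their ring, which ends as a benzene ring.

The changed group sits next to a reacting atom: C4 is bonded directly to C11, where C11-C7 breaks, and C3 stands between C4 and C5, where C5-O1 breaks. No bond to the group itself changes. The benzene product of the 2-thienyl member has a trifluoromethyl group on C11 and a 2-thienyl group on C4; that of the trifluoromethyl member has a trifluoromethyl group on each of these two neighbouring carbons.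

For either member a barrier is the height above the reactant at its lowest located minimum; two barriers that lie 1.0 kcal/mol or less apart count as too close to call; the energies at both levels rest on the geometries optimised at B3LYP-D3(BJ)/def2-SVP; the numbers compared are electronic energies in the gas phase.

The barriers at B3LYP-D3(BJ)/def2-SVP are 13.7 kcal/mol for the 2-thienyl member and 15.0 kcal/mol for the trifluoromethyl member, a gap of 1.3 kcal/mol with the 2-thienyl member as the lower.

The 2-thienyl member's barrier stands at 18.9 kcal/mol and the trifluoromethyl member's at 20.0 kcal/mol at ωB97M-V/def2-TZVP: the two lie 1.1 kcal/mol apart, and the 2-thienyl member has the lower barrier.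

The 2-thienyl member's barrier moves by +5.2 kcal/mol from B3LYP-D3(BJ)/def2-SVP to ωB97M-V/def2-TZVP, the trifluoromethyl member's by +5.0 kcal/mol; taken as the trifluoromethyl member's barrier less the 2-thienyl member's, the gap is +1.3 kcal/mol at B3LYP-D3(BJ)/def2-SVP and +1.1 kcal/mol at ωB97M-V/def2-TZVP, a move of 0.2 kcal/mol.

With 329 pairs of 247 reactions of this class counted, the median size of a barrier's move is 4.9 kcal/mol, that of a gap's move 0.2 kcal/mol; 0.4 kcal/mol or less is the move of eight gaps in ten; the order that is called at B3LYP-D3(BJ)/def2-SVP, in 129 pairs, stands at ωB97M-V/def2-TZVP in 118, is turned round in none and is too close to call in 11; this pair is one of those counted.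

Where a further pair of the class comes in, carry the gap over from B3LYP-D3(BJ)/def2-SVP to ωB97M-V/def2-TZVP unchanged and allow 0.4 kcal/mol, which covers eight cases of ten; a single barrier is another matter: its median move, 4.9 kcal/mol, is at least twice the gap's, 0.2 kcal/mol; these numbers leave aside how near either level comes to the truth.

With 0.2 kcal/mol, the move of this pair's gap lies within the allowance of 0.4 kcal/mol; the order of the two holds, with the 2-thienyl member the lower at B3LYP-D3(BJ)/def2-SVP as at ωB97M-V/def2-TZVP.

How often such an estimate holds was counted on some computed cases of the class; for further cases it may hold less often.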